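What the forecaster had in hand was limited: it saw the structures, the bonds that change, the level and the medium, and it saw no number from the calculation. The reaction as drawn is `N/[C:5](=[N:4]/[H])[CH:9]=O>>N[C:5]#[N:4].O=[CH2:9]`. In the reactant, C5 carries an amino group, the formyl carbon C9 and a double bond to N4, and N4 carries H4. The drawing settles which bonds change: C9-H4 forms, N4-H4 breaks, C5-C9 breaks, and C5-N4 rises to a triple bond. At the transition state, N4, C5, C9 and H4 form a ring of four atoms.

The forecaster reasoned that H4 has to bridge N4 and C9 across a single intervening carbon. It thought the angles at the transition state would suit neither the breaking nor the forming bond, and it reasoned that the barrier would carry that cost. The forecaster expected the amino group on C5 to donate its lone pair into the developing nitrile. It thought the carbonyl oxygen would make C9 a reasonable acceptor of the hydrogen. The forecaster judged that these two effects would lower the barrier without taking it below the range of other fragmentations through a ring of four atoms. The forecaster pictured C5-C9 stretched but uncut at the saddle point, and it pictured N4-H4 lengthened with H4 between nitrogen and carbon. The forecaster concluded that both bond changes would be advanced and the nitrile and carbonyl unfinished, and that the transition state would be central.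

The calculation can now be laid beside this reasoning. Unless something else is named, an energy here is an electronic energy at M06-2X/def2-TZVP on geometries from B3LYP-D3(BJ)/def2-SVP in the gas phase, and a barrier is counted from the minimum at the reactant end of the path. For the height of the step, with the saddle point and the minima on both sides kept as optimised at B3LYP-D3(BJ)/def2-SVP, the barrier in electronic energy above the minimum at the reactant end of the path in the gas phase comes to 85.6 kcal/mol at B3LYP-D3(BJ)/def2-SVP, 89.8 kcal/mol at ωB97M-V/def2-TZVP and 90.4 kcal/mol at M06-2X/def2-TZVP. The blind forecast of 58.0 kcal/mol for the barrier in electronic energy above the minimum at the reactant end of the path at M06-2X/def2-TZVP//B3LYP-D3(BJ)/def2-SVP in the gas phase was 32.4 kcal/mol too low. Across the whole step stands an 18.7 kcal/mol reaction energy in electronic energy between the minima at the two ends of the path at M06-2X/def2-TZVP//B3LYP-D3(BJ)/def2-SVP in the gas phase.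

The saddle point has a single imaginary frequency of 1364i cm-1. Within that mode the stretching is shared out bond by bond: N4-H4 makes up 68% of the stretching of the three forming and breaking bonds in the imaginary mode, C9-H4 makes up 27% of the stretching of the three forming and breaking bonds in the imaginary mode, and C5-C9 makes up 5% of the stretching of the three forming and breaking bonds in the imaginary mode.

The geometry begins with the bond to nitrogen, where the optimised structures have N4-H4 at 1.02 Å at the reactant end of the path and N4-H4 at 1.65 Å at the transition state. The forecast of 1.35 Å for N4-H4 was 0.30 Å too short. The carbon-carbon bond appears with C5-C9 at 1.51 Å at the reactant end of the path and C5-C9 at 1.60 Å at the transition state. The forecast of 2.05 Å for C5-C9 was 0.45 Å too long. The new bond to hydrogen stands with C9-H4 at 1.24 Å, set beside C9-H4 at 1.12 Å at the product end of the path.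

The electronic picture comes next. The charges are IAO charges and the bond orders are of Wiberg's kind, in the IAO basis, at B3LYP-D3(BJ)/def2-SVP. H4 carries 0.23 e on H4 at the reactant end of the path and then 0.14 e on H4 at the transition state. N4 carries -0.49 e on N4 at the reactant end of the path and then -0.26 e on N4 at the transition state. C9 carries 0.23 e on C9 at the reactant end of the path and then 0.09 e on C9 at the transition state.

The saddle point has C9-H4 with a bond order of 0.63, N4-H4 with a bond order of 0.21 and C5-C9 with a bond order of 0.74. Between the two atoms of the nitrile the calculation has C5-N4 with a bond order of 1.86. The path has a single stage. On the sequence, along the path N4-H4 changes before C5-C9, and along the path C9-H4 changes before C5-C9. Set against each bond's whole change, C9-H4 stands at 69% of its change in bond order at the transition state, N4-H4 stands at 77% of its change in bond order, and C5-C9 stands at 23% of its change in bond order. On average the three forming and breaking bonds stand at 56% of their change in bond order. The blind forecast that the transition state would be central holds: the saddle point is central.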